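`C[C:1]#[N+:7][CH-:6]/[C:5](C)=[N:8]/c1ccc(C#N)cc1`

The question is which bonds have to be made and broken at C1, N7, C6, C5 and N8 in `C[C:1]#[N+:7][CH-:6]/[C:5](C)=[N:8]/c1ccc(C#N)cc1>>C[c:1]1[n:7][cH:6][c:5](C)[n:8]1-c1ccc(C#N)cc1`. The step drawn here, read from left to right, is a ring closure of a C-imidoyl nitrile ylide to an imidazole. One bond has to be made, C1-N8, and none has to be broken. The reactant is an open chain of five heavy atoms, running from C1 through N7 and C6 to C5 and ending at N8. C1 is one end of this chain: it bears a methyl group and is joined to N7 by a triple bond. N7 carries the formal positive charge and has C1 and C6 as its two neighbours. C6 carries the formal negative charge and one hydrogen. C5 bears the second methyl group and is joined to N8 by a double bond. N8 is the other end of the chain and bears a phenyl ring with a cyano group para to that nitrogen. The product is a neutral molecule with a five-membered ring. C1-N8 closes this ring, and N8 then has three single bonds, to C1, to C5 and to the phenyl ring. In the Kekulé form of the product, C5-N8 drops to a single bond and C6-C5 rises to a double bond. C1-N7, drawn triple in the reactant, is drawn double in that form. The geometries are those optimised in the gas phase, and a solvent model enters by single-point energies on them; barriers are told in electronic energy, at B3LYP-D3(BJ)/def2-SVP; each barrier stands above the reactant at its lowest located minimum. For this step a barrier of 1.2 kcal/mol in the gas phase stands beside one of 1.8 kcal/mol in a conductor-like polarizable continuum model of toluene, and the shift is +0.6 kcal/mol. Taking the 64 counted steps of the class together, the median of the shifts is +0.5 kcal/mol, and +0.2 kcal/mol to +0.8 kcal/mol is the span of eight in ten; this step is one of the counted; it lies within that span. When a further step of the class is taken up, the barrier in the gas phase plus 0.5 kcal/mol serves as the estimate of the one in the conductor-like model of toluene; the margin that goes with the estimate is 0.3 kcal/mol (so far does the span reach from its median); the margin tells how well the one medium's barrier can stand in for the other's, nothing on the continuum model's accuracy; with 0.3 kcal/mol of margin on 0.5 kcal/mol, eight cases of ten share the sign of the shift, while its size runs from +0.2 kcal/mol to +0.8 kcal/mol. Taking this step as the case, 1.2 kcal/mol plus 0.5 kcal/mol is 1.7 kcal/mol; the barrier computed in the conductor-like model of toluene is 1.8 kcal/mol, so that 0.1 kcal/mol lies between the two, inside the margin; had nothing been added, 0.6 kcal/mol would lie between the two.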